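`CO[C:6]1=[CH:4][C@@H:3]2[O:2][C:10](=O)[C@@:9]1(C(F)(F)F)[CH:8]=[CH:11]2`

The trifluoromethyl group sits on C9, the methoxy group on its neighbour C6, a single hydrogen on C3 and a carbonyl oxygen on C10, in the step `CO[C:6]1=[CH:4][C@@H:3]2[O:2][C:10](=O)[C@@:9]1(C(F)(F)F)[CH:8]=[CH:11]2>>O=[C:10]=[O:2].CO[c:6]1[c:9](C(F)(F)F)[cH:8][cH:11][cH:3][cH:4]1`.

The step drawn here, read from left to right, is a retro-Diels-Alder loss of carbon dioxide from the bicyclic adduct of a 2-pyrone and an alkyne.

The reactant, `CO[C:6]1=[CH:4][C@H:3]2[CH:11]=[CH:8][C@:9]1(C(F)(F)F)[C:10](=O)[O:2]2`, is a bicyclic molecule with C3 and C9 as its bridgeheads. Three bridges of two atoms each join them: C4 and C6, linked by a carbon-carbon double bond; C8 and C11, also linked by a carbon-carbon double bond; and the lactone bridge of O2 and C10. Any two of the bridges, with the bridgeheads, close a ring of six atoms. C3 carries O2, C4 and C11, besides its hydrogen. C9 carries C10, C6 and C8, besides the trifluoromethyl group.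

One product is carbon dioxide, `O=[C:10]=[O:2]`, made up of C10, its carbonyl oxygen and O2. The other is `CO[c:6]1[cH:4][cH:3][cH:11][cH:8][c:9]1C(F)(F)F`, a benzene ring with the methoxy group and the trifluoromethyl group on neighbouring carbons, C6 and C9.

Two bonds break: C9-C10 and C3-O2. No bond forms between atoms that were apart in the reactant. O2-C10 rises to a double bond, and C10 ends up with two double bonds to oxygen. C9-C8, C9-C6, C11-C3 and C3-C4, drawn single in the reactant, gain double-bond character in the benzene ring. C8-C11 and C6-C4, the double bonds of the reactant, become ring bonds of that benzene ring. With C10 gone, C9 has C6, C8 and the trifluoromethyl carbon as partners. With O2 gone, C3 has C4, C11 and its hydrogen.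

The energies are electronic, in the gas phase; reaction energies are differences between the separate, relaxed molecules of the two sides; both levels are run on one set of geometries, from B3LYP-D3(BJ)/def2-SVP. For this step the calculation gives a reaction energy of -47.9 kcal/mol at M06-2X/def2-TZVP and of -45.3 kcal/mol at ωB97M-V/def2-TZVP: the reaction energy shifts by +2.6 kcal/mol. For this class (367 counted steps), the median shift is +2.7 kcal/mol, with eight of ten between +2.4 kcal/mol and +3.2 kcal/mol; this step, one of those counted, lies inside that span. For a further step in this class, add 2.7 kcal/mol to its reaction energy at M06-2X/def2-TZVP to estimate the one at ωB97M-V/def2-TZVP, allowing 0.5 kcal/mol, as far as that span reaches from the median; the margin tells how well the one level can stand in for the other in this class, not how accurate either is. Applied to this step, the rule turns -47.9 kcal/mol into -45.2 kcal/mol (plus 2.7 kcal/mol); the calculation at ωB97M-V/def2-TZVP has -45.3 kcal/mol; 0.1 kcal/mol apart, inside the margin.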